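The reactant end of the path holds two molecules: the azine `C[c:5]1[n:7][n:6][cH:10][n:2][n:9]1`, a six-membered ring of two carbons and four nitrogens, and the alkene `CN(C)/[CH:4]=[CH:1]/C=O`. The step as drawn is `C[c:5]1[n:7][n:6][cH:10][n:2][n:9]1.CN(C)/[CH:4]=[CH:1]/C=O>>CN(C)[C@@H:4]1[C@:5]2(C)[N:7]=[N:6][C@@H:10]([N:2]=[N:9]2)[C@H:1]1C=O`. The step drawn here, read from left to right, is a Diels-Alder reaction of an azine with an alkene. In the azine, C5 carries the methyl group and C10 a hydrogen. These two carbons stand opposite each other in the ring, with N7 and N6 on one side and N9 and N2 on the other. In the alkene, C4 carries the dimethylamino group and C1 the carbonyl group.

Two bonds form: C5-C4 joins the methyl-bearing ring carbon to the amino-bearing alkene carbon, and C10-C1 joins the hydrogen-bearing ring carbon to the alkene carbon with the carbonyl group. C4-C1 drops to a single bond. N7-N6 and N9-N2 rise to double bonds, while C5-N7, C5-N9, N6-C10 and N2-C10 drop to single bonds. In the drawn product, C5 and C10 are linked by three bridges: the two-carbon bridge C4-C1 and the two-nitrogen bridges N7-N6 and N9-N2. The transition state has the s-trans shape: the oxygen of the carbonyl group on C1 stands on the side of its bond to C1 away from the double bond C4-C1.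

Two conventions apply to the path. Unless something else is named, an energy here is an electronic energy at B3LYP-D3(BJ)/def2-SVP in the gas phase, and a barrier is counted from the complex of the two partners. The bond orders are of Wiberg's kind, in the IAO basis.

The atoms to look at are C10 and C1 on one side and C5 and C4 on the other: at 26% of the stretch of the path in which the bonds change the electronic energy at B3LYP-D3(BJ)/def2-SVP in the gas phase is 17.8 kcal/mol above the complex of the two partners, with C5-C4 at 2.65 Å (bond order 0.08), C10-C1 at 2.16 Å (0.24). Where does the transition state lie? The transition state lies at 48% of the stretch of the path in which the bonds change. The computed saddle point carries a 23.1 kcal/mol barrier in electronic energy above the complex of the two partners at B3LYP-D3(BJ)/def2-SVP in the gas phase. Beside it stands a 25.7 kcal/mol barrier in electronic energy above the complex of the two partners at ωB97M-V/def2-TZVP//B3LYP-D3(BJ)/def2-SVP in the gas phase. How far have the bond changes come there? Judged by how far the bond changes have come at the transition state, 43% on average (under 40% early, over 60% late), the transition state is central; the per cent of the stretch says where it lies on the way, which is another measure. Which of the two new bonds has come further at the saddle point? At the transition state, C10-C1 is further along than C5-C4. Do the two new bonds change together or one after the other? Along the path C10-C1 changes before C5-C4. C10-C1 is half changed at 40% of the stretch of the path in which the bonds change, and C5-C4 is half changed at 74% of that stretch. The path has a single stage.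

Past the saddle point, the atoms to look at are C5 and C4: at 99% of the stretch of the path in which the bonds change the electronic energy at B3LYP-D3(BJ)/def2-SVP in the gas phase is 13.6 kcal/mol above the complex of the two partners, with C5-C4 at 1.72 Å (bond order 0.78), C10-C1 at 1.57 Å (0.91). The point at 99% of that stretch is not the path's end: its energy stands 5.7 kcal/mol above the minimum at the product end of the path. The calculation gives a 7.9 kcal/mol reaction energy in electronic energy between the minima at the two ends of the path at B3LYP-D3(BJ)/def2-SVP in the gas phase. With the geometries unchanged, a better level, ωB97M-V/def2-TZVP, gives this step a reaction energy of +0.5 kcal/mol.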